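The forecaster had the structures, the bonds that change, the level and the medium. It had no number of the calculation. I start where it started, with the drawing.

Here is the step: `FC(F)[CH2:3][OH:1].COC(OC)/[CH:5]=[N:4]/C>>FC(F)[CH:3]=[O:1].COC(OC)[CH2:5][NH:4]C`. The step drawn here, read from left to right, is an uncatalysed transfer of two hydrogens from an alcohol to an imine. Partner A is `[OH:1][CH2:3]C(F)F`, which bears O1, H3, C3 and H1, and partner B is `C/[N:4]=[CH:5]/C(OC)OC`, which bears N4 and C5.

I read the atoms one at a time. C3 carries O1, H3 and a difluoromethyl group. O1 carries H1. C5 is doubly bonded to N4 and carries a carbon with two methoxy groups. N4 carries a methyl group. Now the changes. H3 must leave C3 and go to C5. H1 must leave O1 and go to N4. Two bonds form and two break. C3-O1 rises to a double bond. C5-N4 drops to a single bond. That much I can read off the page. Everything past it is expectation, so I give it to the forecaster.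

The forecaster reasoned that both hydrogens would move in one cyclic arrangement. It assumed a neutral alcohol handing over to a neutral imine, with no catalyst to polarize the imine. It argued that neither end would carry a strong charge stabilizer. From that one would expect a barrier in the range of neutral concerted double hydrogen transfers. For the geometry, the forecaster judged the hydride transfer to be the more demanding motion. It expected a strongly stretched H3-C3, with H3 about equally shared between C3 and C5. The proton transfer from oxygen to nitrogen should be easier. O1-H1 should lag slightly in stretching and should still be clearly underway. The forecaster expected a nearly balanced reaction. It concluded that such a reaction with both hydrogens roughly midway would put the transition state at the centre of the path.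

Now I go through the optimised structure, bond by bond. I begin with H3-C3. The alcohol brings an H3-C3 distance of 1.11 Å at the reactant end of the path. The optimised structure has an H3-C3 distance of 1.27 Å at the transition state. The forecast of 1.38 Å for H3-C3 turned out 0.11 Å too long.

Next, the oxygen end. The alcohol brings an O1-H1 distance of 0.98 Å at the reactant end of the path. The optimised structure has an O1-H1 distance of 1.40 Å at the transition state. The forecast of 1.19 Å for O1-H1 turned out 0.21 Å too short.

What about the atoms that receive the hydrogens? The calculation places an H3-C5 distance of 1.52 Å and an H1-N4 distance of 1.13 Å. The product carries an H3-C5 distance of 1.11 Å at the product end of the path and an H1-N4 distance of 1.02 Å.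

Distances alone leave me short of a position on the path, so I turn to bonding. By bond order is meant the Wiberg bond order in the IAO basis, by charge the IAO charge, at B3LYP-D3(BJ)/def2-SVP. On the alcohol side I note H3-C3 with a bond order of 0.58 at the transition state and O1-H1 with a bond order of 0.27. On the imine side I note H3-C5 with a bond order of 0.33 and H1-N4 with a bond order of 0.63. The two heavy-atom bonds stand at C3-O1 with a bond order of 1.31 and C5-N4 with a bond order of 1.42.

How far has each bond come? H3-C3 stands at 38% of its change in bond order, and O1-H1 stands at 67% of its change in bond order. H3-C5 stands at 36% of its change in bond order, and H1-N4 stands at 65% of its change in bond order. At the transition state, O1-H1 is further along than H3-C3. The blind forecast that O1-H1 would lag slightly does not hold. The four forming and breaking bonds have made 51% of their change in bond order on average at the transition state. The structure carries a synchronicity of 0.81 at the transition state. The path has a single stage. The blind forecast that the transition state would be central holds: this is a central transition state.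

One more look at the electrons before I leave the geometry. Partner A has taken up 0.06 e of charge at the transition state, and partner B has given up 0.06 e of charge at the transition state.

Now the energies. I fix the terms here: here the level is ωB97M-V/def2-TZVP//B3LYP-D3(BJ)/def2-SVP in the gas phase, energies are told in electronic energy and a barrier is measured from the separated molecules, save where something else is named. I compare the two sides of the equation, and that gives a 1.7 kcal/mol reaction energy in electronic energy between the separate, relaxed molecules of the two sides at ωB97M-V/def2-TZVP//B3LYP-D3(BJ)/def2-SVP in the gas phase.

What does it cost to bring the partners into position? The electronic distortion energy of partner B at B3LYP-D3(BJ)/def2-SVP in the gas phase, 12.5 kcal/mol, is smaller than that of partner A, 68.7 kcal/mol. The 68.7 kcal/mol of electronic energy to distort partner A, the 12.5 kcal/mol of electronic energy to distort partner B and the electronic interaction energy of -62.6 kcal/mol between them add up to the barrier of 18.6 kcal/mol in electronic energy above the separated molecules at B3LYP-D3(BJ)/def2-SVP in the gas phase.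

One figure remains, the climb itself. The calculation arrives at a 30.9 kcal/mol barrier in electronic energy above the separated molecules at ωB97M-V/def2-TZVP//B3LYP-D3(BJ)/def2-SVP in the gas phase. The blind forecast of 36.0 kcal/mol for the barrier in electronic energy above the separated molecules at ωB97M-V/def2-TZVP//B3LYP-D3(BJ)/def2-SVP in the gas phase turned out 5.1 kcal/mol too high.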